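Two bonds have to be made and none broken in `C[C:4]#[N+:1][N-:6]c1ccccc1.Br[C:3]#[CH:9]>>C[c:4]1[n:1][n:6](-c2ccccc2)[cH:9][c:3]1Br`: C4-C3 and N6-C9. The step drawn here, read from left to right, is a 1,3-dipolar cycloaddition of a nitrile imine to an alkyne. Trust the atoms, one at a time. In `C[C:4]#[N+:1][N-:6]c1ccccc1`, C4 carries the methyl group and a triple bond to N1. N1 bears the formal positive charge. N6, joined to N1, bears the formal negative charge and the phenyl ring. In `[CH:9]#[C:3]Br`, C3 carries the bromine, C9 carries the hydrogen, and a triple bond joins the two. The labels pair the ends: C4 goes to C3, and N6 goes to C9. So the bromine ends up on the ring carbon next to the carbon with the methyl group, and the hydrogen stays on the carbon joined to N6. The ring in `C[c:4]1[n:1][n:6](-c2ccccc2)[cH:9][c:3]1Br` has five atoms. Walk round it and check: C4, N1, N6, C9, C3, and back to C4. C4-N1 and C3-C9 are triple bonds on the left of the arrow and ring bonds on the right. The carbon-bromine bond is drawn on both sides of the arrow, and so are the methyl group and the phenyl ring.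

That much the drawing gives; the rest takes numbers, and numbers need their terms. Energies are given in electronic energy at B3LYP-D3(BJ)/def2-SVP in the gas phase and a barrier is counted from the complex of the two partners, unless something else is named. By bond order is meant the Wiberg bond order in the IAO basis.

Where does the transition state lie? The transition state comes at 18% of the stretch of the path in which the bonds change. How high does it stand? In the calculation the climb comes out as a 9.1 kcal/mol barrier at B3LYP-D3(BJ)/def2-SVP in the gas phase, in electronic energy, above the complex of the two partners. Beside it stands an 11.1 kcal/mol barrier at ωB97M-V/def2-TZVP//B3LYP-D3(BJ)/def2-SVP in the gas phase, in electronic energy, above the complex of the two partners. How far have the bond changes come at that saddle point? Judged by how far the bond changes have come at the transition state, 15% on average (under 40% early, over 60% late), the transition state is early; the per cent of the stretch says where it lies on the way, which is another measure. The path has a single stage.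

What do C4-C3 and N6-C9 show on the other side of the saddle point? At 26% of the stretch of the path in which the bonds change, the electronic energy at B3LYP-D3(BJ)/def2-SVP in the gas phase is 8.2 kcal/mol above the complex of the two partners, with C4-C3 at 2.23 Å (bond order 0.31), N6-C9 at 2.42 Å (0.24). Are C4-C3 and N6-C9 real bonds yet at the close of the stretch? At 97% of that stretch the energy is -81.5 kcal/mol, with C4-C3 at 1.45 Å (bond order 1.20), N6-C9 at 1.50 Å (1.13). The point at 97% of that stretch is not the path's end: its energy stands 25.0 kcal/mol above the minimum at the product end of the path. The calculation gives a reaction energy of -106.5 kcal/mol at B3LYP-D3(BJ)/def2-SVP in the gas phase, in electronic energy, between the minima at the two ends of the path.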